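Start with what hangs on the reacting atoms. In `C[CH:4](O)[NH2:8]` the carbon C4 carries four different things: a methyl group, a hydroxyl group, the hydrogen H4 and the amino nitrogen N8, which in turn holds H8. The partner `[O:5]=[CH2:7]` is as bare as a carbonyl compound can be, with only two hydrogens on C7 and the oxygen O5 beside it. The products are `[CH3:7][OH:5]` and `[H]/[N:8]=[C:4](\C)O`. To get there, two hydrogens have to cross over. H4-C4 breaks and C7-H4 forms on the carbon side. H8-N8 breaks and O5-H8 forms on the heteroatom side. The bond C4-N8 rises to a double bond, and C7-O5 drops to a single bond. The six atoms C4, H4, C7, O5, H8 and N8 make up the ring of the transition state.

What would one expect from these drawings alone? The forecaster pictured a single transition state with no intermediate, so the path should run in one go. The forecaster reasoned that the nitrogen, the hydroxyl oxygen and the methyl group would all help C4 to give up H4 with its electron pair. It reasoned that the two transfers should reinforce each other. Even so, the forecaster expected an uncatalysed transfer to a plain carbonyl group to demand rearrangement of both frameworks, and it guessed its barrier on that ground. The forecaster thought that the overall change should be roughly thermoneutral, so the transition state should sit near the middle of the path. The forecaster judged the proton move from nitrogen to oxygen to be the easier part, and it expected H8-N8 to lengthen before O5-H8 is established.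

Before following the path, two conventions need stating. For the energies, what follows is electronic energy at B3LYP-D3(BJ)/def2-SVP in the gas phase wherever nothing else is named, with each barrier counted from the complex of the two partners. For the bonds, charges are IAO charges and bond orders are Wiberg bond orders in the IAO basis.

The place to look near the reactant end is the pair of gaps across which the hydrogens must travel, set against the two old bonds that still hold them: at 27% of the stretch of the path in which the bonds change the electronic energy at B3LYP-D3(BJ)/def2-SVP in the gas phase is 14.3 kcal/mol above the complex of the two partners, with C7-H4 at 1.71 Å (bond order 0.12), O5-H8 at 1.79 Å (0.07), H4-C4 at 1.12 Å (0.80), H8-N8 at 1.04 Å (0.85).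

How high does the climb go from the complex? The calculation gives a barrier of 25.9 kcal/mol in electronic energy above the complex of the two partners at B3LYP-D3(BJ)/def2-SVP in the gas phase. On the same geometries the calculation gives a barrier of 31.8 kcal/mol in electronic energy above the complex of the two partners at ωB97M-V/def2-TZVP//B3LYP-D3(BJ)/def2-SVP in the gas phase. On the height, the blind forecast of 32.0 kcal/mol for the barrier in electronic energy above the complex of the two partners at B3LYP-D3(BJ)/def2-SVP in the gas phase came out 6.1 kcal/mol too high.

Where on the path does this top lie? According to the calculation, the transition state lies at 65% of the stretch of the path in which the bonds change. On its position, the blind forecast that the transition state would be central holds: judged by how far the bond changes have come, the transition state is central.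

Do the two hydrogens stand at the same point of their journeys there? For the hydrogen between the carbons, the calculation finds that H4-C4 and C7-H4 are about equally far along at the transition state. Across the two transfers, C7-H4 is further along than O5-H8 at the transition state. On the sequence of the nitrogen and oxygen bonds to H8, the blind forecast that H8-N8 would change before O5-H8 along the path stays open: the calculation does not settle it.

Next comes the product end, where the thing to check is which atoms now hold H4 and H8: at 100% of the stretch of the path in which the bonds change the electronic energy at B3LYP-D3(BJ)/def2-SVP in the gas phase is 3.8 kcal/mol above the complex of the two partners, with C7-H4 at 1.09 Å (bond order 0.91), O5-H8 at 1.00 Å (0.70), H4-C4 at 1.89 Å (0.05), H8-N8 at 1.55 Å (0.19).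

As for the shape of the whole journey, the blind forecast that the path would run in one stage holds: the path has a single stage.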